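On seeing `Nc1cc[nH]c1` and `NC1=[C-][NH2+]C=C1` side by side, the forecaster thought of a hydrogen sliding from a ring carbon to the ring nitrogen next to it. The labelled reaction is `Nc1c[cH:1][nH:7][cH:8]1>>NC1=[C-:8][NH2+:7][CH:1]=C1`. As drawn, H8 sits on C8, and N7 already carries one hydrogen. C8-H8 breaks and N7-H8 forms, which leaves a formal negative charge on C8 and a formal positive charge on N7. The three reacting atoms C8, H8 and N7 make up a ring of three atoms at the transition state.

The forecaster reasoned that a hydrogen bridging two directly bonded atoms should be costly to move. It reasoned further that the product would lie high above the reactant, and that the barrier should stand above the product again. The forecaster argued that the amino group could ease the cost somewhat by pushing electron density toward C8, but this reasoning is mistaken, since such a push tends to destabilise a developing carbanion. From the expected height of the product the forecaster inferred that the transition state should look like the product. It pictured the hydrogen as bridging but leaning toward nitrogen, with the bond to carbon expected to be stretched and the bond to nitrogen expected to be fairly short.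

The geometry comes next. The calculation gives a C8-H8 distance of 1.09 Å at the reactant end of the path for the bond that is given up, and an N7-H8 distance of 1.03 Å at the product end of the path for the bond that replaces it. Between these ends, the saddle point shows N7-H8 at 1.15 Å and C8-H8 at 1.46 Å at the transition state. How far have the two bonds changed there? For what follows, the bond orders are of Wiberg's kind, in the IAO basis and the charges are IAO charges, at B3LYP-D3(BJ)/def2-SVP. The calculation finds N7-H8 with a bond order of 0.56 at the transition state and C8-H8 with a bond order of 0.30. In terms of progress, N7-H8 stands at 64% of its change in bond order, and C8-H8 stands at 69% of its change in bond order. On the pair, C8-H8 and N7-H8 are about equally far along at the transition state, and the calculation assigns a synchronicity of 0.97 at the transition state. As to the course of the path, the path has a single stage. The neighbouring ring bond appears as N7-C1 with a bond order of 1.11 at the transition state.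

The charges describe the migrating atom and its two partners. At the start the calculation places 0.13 e on H8 at the reactant end of the path, -0.18 e on C8 and -0.21 e on N7. At the saddle point it places 0.29 e on H8 at the transition state, -0.40 e on C8 and -0.23 e on N7.

The energies remain, and a convention is needed for them: what follows is electronic energy at ωB97M-V/def2-TZVP on geometries from B3LYP-D3(BJ)/def2-SVP in the gas phase wherever nothing else is named, with each barrier counted from the minimum at the reactant end of the path. For the step as a whole the calculation gives a reaction energy of 73.3 kcal/mol in electronic energy between the minima at the two ends of the path at ωB97M-V/def2-TZVP//B3LYP-D3(BJ)/def2-SVP in the gas phase. For the climb, compared across three functionals, the same saddle point gives a barrier in electronic energy above the minimum at the reactant end of the path in the gas phase of 88.6 kcal/mol at B3LYP-D3(BJ)/def2-SVP, 86.1 kcal/mol at M06-2X/def2-TZVP and 85.1 kcal/mol at ωB97M-V/def2-TZVP.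

The guesses can now be taken one at a time. On the height of the climb, the blind forecast of 64.0 kcal/mol for the barrier in electronic energy above the minimum at the reactant end of the path at ωB97M-V/def2-TZVP//B3LYP-D3(BJ)/def2-SVP in the gas phase came out 21.1 kcal/mol too low. On the place of the saddle point along the path, the blind forecast that the transition state would be late holds: the transition state is late. On the forming bond, the blind forecast of 1.28 Å for N7-H8 at the transition state came out 0.13 Å too long, which counts as a hit. On the breaking bond, the forecast of 1.38 Å for C8-H8 came out 0.08 Å too short, which counts as a hit.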